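Let us start with what the drawing shows. The reactant is `C/[C:2]([O+:9]=[CH2:3])=[C:5](\[O-:4])[CH2:6]N`. C3 is a methylene carbon doubly bonded to the positively charged oxygen O9, and O9 sits on C2, which also carries a methyl group. C2 is doubly bonded to C5, and C5 bears the negatively charged oxygen O4 and the methylene carbon C6, which in turn carries the amino group. In the product, `C[C:2]([O:9][CH2:3][CH2:6]N)=[C:5]=[O:4]`, no formal charge is left.

What has to happen? C3-C6 forms and C6-C5 breaks, so the aminomethyl carbon moves from one end of the chain to the other. The reacting atoms C3, O9, C2, C5 and C6 make a ring of five at the transition state.

The forecaster reasoned that the electron pair of the old bond would be pushed out as O4 becomes the oxygen of the cumulated system, and that this pair would be delivered to C3. It reasoned that the negatively charged end should already be set up to let C6 go, so the departure from C5 should be further along than the arrival at C3. The migrating carbon was expected to sit roughly midway between its two partners. The forecaster judged an alkyl shift through a tight cyclic array to be intrinsically costly, and it thought that the removal of the charge separation would offset part of that cost.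

Now the saddle point itself. The calculation gives 2.30 Å for C3-C6 and 2.05 Å for C6-C5 at the transition state. On the new contact, the forecast of 2.25 Å for C3-C6 is 0.05 Å shorter than the calculated value and counts as a hit. On the old one, the forecast of 2.15 Å for C6-C5 is 0.10 Å longer than the calculated value and counts as a hit.

How far has each bond come? A word on the bookkeeping: the charges are IAO charges and the bond orders are of Wiberg's kind, in the IAO basis, at B3LYP-D3(BJ)/def2-SVP. By that count, C6-C5 has covered 56% of the way to its product bond order at the transition state, and C3-C6 has covered 32% of the way to its product bond order. On the comparison of the two, the blind forecast that C6-C5 would be further along than C3-C6 at the transition state holds: C6-C5 is further along than C3-C6 at the transition state. The imaginary mode, for which the calculation gives a single imaginary frequency of 473i cm-1, can be asked the same thing: C6-C5 makes up 63% of the stretching of the two forming and breaking bonds in the imaginary mode.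

How high is the climb? For the energies, what follows is electronic energy at ωB97M-V/def2-TZVP on geometries from B3LYP-D3(BJ)/def2-SVP in the gas phase wherever nothing else is named, with each barrier counted from the minimum at the reactant end of the path. The calculation gives a barrier in electronic energy above the minimum at the reactant end of the path at ωB97M-V/def2-TZVP//B3LYP-D3(BJ)/def2-SVP in the gas phase that comes to 24.9 kcal/mol. On that height, the blind forecast of 28.0 kcal/mol for the barrier in electronic energy above the minimum at the reactant end of the path at ωB97M-V/def2-TZVP//B3LYP-D3(BJ)/def2-SVP in the gas phase lies 3.1 kcal/mol over the calculated value. And where does the step end? The calculation gives a reaction energy in electronic energy between the minima at the two ends of the path at ωB97M-V/def2-TZVP//B3LYP-D3(BJ)/def2-SVP in the gas phase that comes to -37.4 kcal/mol.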